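`C1[CH:2]=[CH:3][CH:6]=[CH:4]1.CNC(=O)[CH:9]=[CH2:7]`

Student: For cyclopentadiene adding to N-methylacrylamide, how high is the barrier, and how does the figure depend on the level that is named with it?

Tutor: Start with the bonds. C2-C7 forms and C4-C9 forms; these are the two new bonds that join the diene `C1[CH:2]=[CH:3][CH:6]=[CH:4]1` to the alkene `CNC(=O)[CH:9]=[CH2:7]`. Inside the diene, C2-C3 drops to a single bond and C6-C4 drops to a single bond, while C3-C6 rises to a double bond. In the alkene, C7-C9 drops to a single bond. C9 is the carbon that bears the amide group, and C7 is the methylene end. The product is the bicyclic amide `CNC(=O)[C@@H:9]1[C@@H:4]2C[C@@H:2]([CH:3]=[CH:6]2)[CH2:7]1`, in which C2 and C4 are bridged by the methylene group that was already part of the five-membered ring of the diene.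

At the saddle point the reacting atoms C2, C3, C6, C4, C9 and C7 form a ring of six atoms. The approach is exo, and the diene is s-cis, as its ring requires. The saddle point and the minima on both sides were optimised at B3LYP-D3(BJ)/def2-SVP in the gas phase. The two further levels are single points on those geometries.

Now the questions. What does the climb from the two free molecules to this saddle point cost? What do the two further levels make of the same climb? And what does each give for the energy of the whole reaction?

A word on conventions before any energy: what follows is electronic energy at B3LYP-D3(BJ)/def2-SVP in the gas phase wherever nothing else is named, with each barrier counted from the separated molecules.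

As for the climb, on the geometries optimised at B3LYP-D3(BJ)/def2-SVP, the saddle point's and those of the minima on both sides, the barrier in electronic energy above the separated molecules in the gas phase comes to 7.6 kcal/mol at B3LYP-D3(BJ)/def2-SVP, 16.5 kcal/mol at B3LYP/6-31G(d) and 9.2 kcal/mol at M06-2X/6-31G(d).

Next, the energy of the whole addition. The geometry's own level yields a -28.6 kcal/mol reaction energy in electronic energy between the separate, relaxed molecules of the two sides at B3LYP-D3(BJ)/def2-SVP in the gas phase. The second level returns a -21.0 kcal/mol reaction energy in electronic energy between the separate, relaxed molecules of the two sides at B3LYP/6-31G(d)//B3LYP-D3(BJ)/def2-SVP in the gas phase. From the third comes a -34.6 kcal/mol reaction energy in electronic energy between the separate, relaxed molecules of the two sides at M06-2X/6-31G(d)//B3LYP-D3(BJ)/def2-SVP in the gas phase.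

Finally the shifts in the barrier, taken in the same order of levels. Set against B3LYP-D3(BJ)/def2-SVP, B3LYP/6-31G(d)//B3LYP-D3(BJ)/def2-SVP raises the barrier, counted from the separated molecules, by 8.9 kcal/mol, both in electronic energy in the gas phase. Set against B3LYP-D3(BJ)/def2-SVP, M06-2X/6-31G(d)//B3LYP-D3(BJ)/def2-SVP raises the barrier, counted from the separated molecules, by 1.6 kcal/mol, both in electronic energy in the gas phase.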